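What happens along the path when these two molecules react?

Let us take it slowly and start from what is drawn: `CC(=O)/[CH:8]=[N+:3](\C)[CH2-:2].COC[CH:7]=[CH2:5]>>COC[C@H:7]1[C@H:8](C(C)=O)[N:3](C)[CH2:2][CH2:5]1`. In the charged molecule on the left, C8 carries an acetyl group and one hydrogen. N3, next to C8, carries a methyl group and the formal plus charge. C2, on the other side of N3, is a methylene carbon with the formal minus charge. The second molecule has its double bond between C7 and C5. C7 carries the methoxymethyl group and one hydrogen, while C5 is a terminal methylene carbon.

Two bonds form: C8-C7 and C2-C5. So C2 and C8 each take up a bond to a carbon of the alkene, C2 to C5 and C8 to C7. C7-C5, drawn double, drops to a single bond, and so does C8-N3. The product as drawn holds a five-membered ring. Going round that ring we meet C7, C8, N3, C2 and C5. The acetyl, methyl and methoxymethyl groups stay on C8, N3 and C7.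

The step drawn here, read from left to right, is a 1,3-dipolar cycloaddition of an azomethine ylide to an alkene.

The calculation follows the exo transition state of this step, with the acetyl carbonyl group s-cis to the C8-N3 double bond. Now we walk the path from the reactant end, taking the open matters as questions, one at a time. Two conventions come with the numbers. Unless something else is named, an energy here is an electronic energy at B3LYP-D3(BJ)/def2-SVP in the gas phase and a barrier is counted from the complex of the two partners. Bond orders are Wiberg bond orders in the IAO basis. The path has a single stage.

Where does the transition state lie? The transition state comes at 35% of the stretch of the path in which the bonds change. Now put your eye on C8 and C7, and on C2 and C5, at that point of the path: once 35% of the stretch of the path in which the bonds change lies behind, the electronic energy at B3LYP-D3(BJ)/def2-SVP in the gas phase has come to 4.9 kcal/mol above the complex of the two partners; C8-C7 measures 2.54 Å (bond order 0.22), C2-C5 measures 2.23 Å (0.35).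

How high is the barrier? The calculation finds a barrier of 4.9 kcal/mol at B3LYP-D3(BJ)/def2-SVP in the gas phase, in electronic energy, above the complex of the two partners. Right beside it stands a barrier of 7.6 kcal/mol at ωB97M-V/def2-TZVP//B3LYP-D3(BJ)/def2-SVP in the gas phase, in electronic energy, above the complex of the two partners.

How far have the bond changes come at that transition state? Judged by how far the bond changes have come at the transition state, 27% on average (under 40% early, over 60% late), the transition state is early; the per cent of the stretch says where it lies on the way, which is another measure.

Then look again at C8-C7 and C2-C5: once 97% of the stretch of the path in which the bonds change lies behind, the electronic energy at B3LYP-D3(BJ)/def2-SVP in the gas phase has come to 31.2 kcal/mol below the complex of the two partners; C8-C7 measures 1.81 Å (bond order 0.83), C2-C5 measures 1.56 Å (0.97). From the point at 97% of that stretch the energy has 9.4 kcal/mol yet to fall to the minimum at the product end of the path. The whole step has a -40.6 kcal/mol reaction energy at B3LYP-D3(BJ)/def2-SVP in the gas phase, in electronic energy, between the minima at the two ends of the path. This step's reaction energy is better taken from ωB97M-V/def2-TZVP, which on the same geometries gives -49.1 kcal/mol.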